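Here is the problem as it is set. You are given the step `[H]/N=[C:2](/C[CH:7]=[CH2:1])[C:9](N)=O>>[H]/N=[C:2]1/C[CH:7]1[CH2:1][C:9](N)=O`, in which an amide carbon changes its place on a short carbon chain and a three-membered ring closes. How high is the barrier, and how long are C9-C1, C2-C7 and C9-C2 at the transition state? For the convention of the answer, the level is B3LYP-D3/TZVP in the gas phase and the energies are given in electronic energy, unless something else is named; a barrier is counted from the reactant as the data set optimised it on its own. The RGD1 data set gives the energies, at B3LYP-D3/TZVP; ours, on the set's geometries, are the bond orders and charges, at B3LYP-D3(BJ)/def2-SVP; the set assigned the saddle point to this reaction with a trained classifier, and it reports no path followed from it at a DFT level.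

Now the solution, and you begin with the drawings. In the reactant `[H]/N=[C:2](/C[CH:7]=[CH2:1])[C:9](N)=O` the imine carbon C2 carries the amide carbon C9 and, through one methylene group, the vinyl group made of C7 and C1. In the product `[H]/N=[C:2]1/C[CH:7]1[CH2:1][C:9](N)=O` C2 and C7 are two corners of a cyclopropane, the methylene group is the third corner, and C9 sits on C1 outside the ring. Which bonds does that require? C9-C1 forms, C2-C7 forms, C9-C2 breaks, and C7-C1 drops to a single bond. What kind of transition state do these four atoms make? C9, C2, C7 and C1 close a ring of four atoms.

What would you say about the height with nothing but the drawings? The forecaster reasoned that the reactant's conjugation between amide and imine would be given up. It reasoned that a three-membered ring would have to be paid for. It thought the amide group a poor migrating unit, because the breaking bond should be a strong single bond between two trigonal carbons. The forecaster judged that the two nitrogen atoms could give only some help by spreading partial charge. From all this the forecaster expected a high barrier.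

For this case the calculation gives a barrier of 91.6 kcal/mol in electronic energy at B3LYP-D3/TZVP in the gas phase (above the reactant as the data set optimised it on its own). On the height, then: the blind forecast of 52.0 kcal/mol for the barrier in electronic energy at B3LYP-D3/TZVP in the gas phase (above the reactant as the data set optimised it on its own) was 39.6 kcal/mol too low. What does the other side of the hill look like? The calculation gives a 15.9 kcal/mol reaction energy in electronic energy at B3LYP-D3/TZVP in the gas phase (between the molecules of the two sides, each as the data set optimised it on its own). For the way back it gives a reverse barrier of 75.8 kcal/mol in electronic energy at B3LYP-D3/TZVP in the gas phase (above the product as the data set optimised it on its own).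

Next question: how long are the changing bonds at the saddle point? The forecaster expected the ring-closing contact to be the more advanced of the two new bonds, because it thought the allyl chain would keep those two atoms close. It reasoned that the amide carbon would have to swing across to the far end of the alkene, so that the second new bond should be the longer one.

The saddle point of the calculation shows lengths of 2.02 Å for C9-C1 and 1.66 Å for C2-C7 and 1.98 Å for C9-C2 at the transition state. On the amide carbon's new bond: the forecast of 2.30 Å for C9-C1 was 0.28 Å too long. On the ring-closing bond: the forecast of 2.10 Å for C2-C7 was 0.44 Å too long.

How far has each bond come? You need a definition here: charges are IAO charges and bond orders are Wiberg bond orders in the IAO basis, at B3LYP-D3(BJ)/def2-SVP on the data set's geometries. On the two new bonds: C2-C7 has made 70% of its change in bond order at the transition state, and C9-C1 has made 46% of its change in bond order. For the breaking bond, C9-C2 has made 56% of its change in bond order. The former double bond of the vinyl group shows a C7-C1 bond order of 1.18. As a whole, the three forming and breaking bonds have made 57% of their change in bond order on average, and the transition state is central.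

In short: a barrier of 91.6 kcal/mol in electronic energy at B3LYP-D3/TZVP in the gas phase (above the reactant as the data set optimised it on its own); C9-C1 at 2.02 Å and C2-C7 at 1.66 Å and C9-C2 at 1.98 Å at the transition state.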